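On seeing `Oc1cc[nH]n1` and `O[C@@H]1[C+]=CN[N-]1`, the forecaster thought at once of a hydrogen that moves from one ring carbon to its neighbour. The labelled reaction is `O[c:1]1[n:6][nH:4]c[cH:8]1>>O[C@H:1]1[N-:6][NH:4]C=[C+:8]1`. As drawn, H8 sits on C8 in the reactant and on C1 in the product. C1 carries the hydroxyl group and lies between N6 and C8. The bond C8-H8 breaks and the bond C1-H8 forms, and the three atoms C1, C8 and H8 make up the reacting ring of the transition state. In the product C1 has four single bonds, N6 bears a formal negative charge and C8 a formal positive charge.

The forecaster pictured H8 bridging the two carbons while the bond between those carbons would stay intact. The forecaster judged the product to be a costly species, and it reasoned that the cyclic conjugation of the five-membered ring would be given up. It reasoned that the positive carbon, held in a small ring, could not become linear and would get only weak help from the remaining ring atoms. The forecaster held that the hydroxyl group would not support the positive centre, since that centre would lie on the other carbon. To the forecaster, the negative nitrogen should also find no support in the newly saturated carbon beside it. From so costly a product the forecaster inferred that the saddle point should lie on the product side, with the hydrogen expected closer to its new carbon than to its old one. The forming bond was expected to be stretched beyond an ordinary bond of carbon to hydrogen, and the breaking bond was expected to be longer still. The barrier, the forecaster argued, would have to exceed the cost of the product and would also include the cost of the three-centre bridge.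

The geometry comes first. The calculation places C8-H8 measuring 1.09 Å at the reactant end of the path, and the saddle point shows C1-H8 at 1.15 Å and C8-H8 at 1.79 Å at the transition state. For reference, the calculation gives C1-H8 measuring 1.14 Å at the product end of the path. The saddle point has a single imaginary frequency of 174i cm-1, and in that motion C8-H8 makes up 98% of the stretching of the two forming and breaking bonds in the imaginary mode.

How far have the bonds changed at this point? For this question the bond orders are of Wiberg's kind, in the IAO basis and the charges are IAO charges, at B3LYP-D3(BJ)/def2-SVP. The calculation finds C1-H8 with a bond order of 0.74 at the transition state and C8-H8 with a bond order of 0.11. By this count the two forming and breaking bonds have made 96% of their change in bond order on average. The ring bonds respond as well: the calculation gives C1-N6 with a bond order of 1.02 and N6-N4 with a bond order of 1.48. On the course of the change, along the path the bonds change in one stage.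

Now the height of the climb. Here energies are given in electronic energy at ωB97M-V/def2-TZVP//B3LYP-D3(BJ)/def2-SVP in the gas phase, unless something else is named, and a barrier is counted from the minimum at the reactant end of the path. According to the calculation, the same saddle point gives a barrier in electronic energy above the minimum at the reactant end of the path in the gas phase of 95.3 kcal/mol at B3LYP-D3(BJ)/def2-SVP, 95.4 kcal/mol at M06-2X/def2-TZVP and 93.0 kcal/mol at ωB97M-V/def2-TZVP. The calculation also yields a reaction energy of 93.0 kcal/mol in electronic energy between the minima at the two ends of the path at ωB97M-V/def2-TZVP//B3LYP-D3(BJ)/def2-SVP in the gas phase.

The guesses can then be taken one by one. On the place of the saddle point along the path, the blind forecast that the transition state would be late holds: the saddle point is late. On the new bond, the blind forecast of 1.28 Å for C1-H8 at the transition state came out 0.13 Å too long, which counts as a hit. On the old bond, the forecast of 1.42 Å for C8-H8 came out 0.37 Å too short. On the energy, the blind forecast of 88.0 kcal/mol for the barrier in electronic energy above the minimum at the reactant end of the path at ωB97M-V/def2-TZVP//B3LYP-D3(BJ)/def2-SVP in the gas phase came out 5.0 kcal/mol too low.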